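What actually happens to the bonds when this ring gives up carbon dioxide?

Good question, and the place to begin is the reactant itself, `CC[n:9]1[n:6][c:1](-c2ccc([N+](=O)[O-])cc2)[o:3][c:5]1=O`, at the reactant end of the path. The whole change as drawn is `CC[n:9]1[n:6][c:1](-c2ccc([N+](=O)[O-])cc2)[o:3][c:5]1=O>>CC[N-:9][N+:6]#[C:1]c1ccc([N+](=O)[O-])cc1.O=[C:5]=[O:3]`. The step drawn here, read from left to right, is a loss of carbon dioxide from a 1,3,4-oxadiazol-2(3H)-one to a nitrile imine.

Read the reactant slowly, atom by atom. The ring bearing the carbonyl group has five members. Going round that ring, N9 is bonded to N6, N6 to C1, C1 to O3, O3 to C5, and C5 back to N9. N9 carries the ethyl group. C1 carries the nitrophenyl ring. C5 carries the oxygen drawn outside the ring.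

Now read the right-hand side. C5 and O3 have left with that outer oxygen as carbon dioxide, `O=[C:5]=[O:3]`. The other product, `CC[N-:9][N+:6]#[C:1]c1ccc([N+](=O)[O-])cc1`, keeps the chain of N9, N6 and C1, with the ethyl group still on N9 and the nitrophenyl ring still on C1. N9 bears a negative formal charge there and N6 a positive one. So two bonds break, C1-O3 and N9-C5, and both lie in the ring. C5-O3 rises to a double bond. C1-N6 is drawn as a triple bond on the right-hand side. That is what the structures tell us; what the path does with these bonds is for the calculation to say.

The numbers need a convention: the level is B3LYP-D3(BJ)/def2-SVP in the gas phase and the energies are given in electronic energy, unless something else is named; a barrier is counted from the minimum at the reactant end of the path. Bond orders are Wiberg bond orders in the IAO basis.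

Look at C1-O3 and N9-C5, the two bonds that must break: at 1% of the stretch of the path in which the bonds change the electronic energy at B3LYP-D3(BJ)/def2-SVP in the gas phase is 13.9 kcal/mol above the minimum at the reactant end of the path, with C1-O3 at 1.50 Å (bond order 0.96), N9-C5 at 1.38 Å (1.10).

Do these two bonds change together or one after the other? Along the path N9-C5 lags behind C1-O3. C1-O3 reaches half of its change at 29% of the stretch of the path in which the bonds change, and N9-C5 reaches half of its change at 56% of that stretch.

Where does the transition state lie? The transition state comes at 55% of that stretch.

How far have the bonds come by then? The two breaking bonds have made 69% of their change in bond order at the transition state, on average: by that measure (under 40% early, over 60% late) it is late; where it lies on the way, in per cent of the stretch, is another measure.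

Which of the two is further along at that point? At the transition state, C1-O3 is further along than N9-C5.

The climb to the transition state comes out as a 55.7 kcal/mol barrier in electronic energy above the minimum at the reactant end of the path at B3LYP-D3(BJ)/def2-SVP in the gas phase. Beside it stands a 62.5 kcal/mol barrier in electronic energy above the minimum at the reactant end of the path at ωB97M-V/def2-TZVP//B3LYP-D3(BJ)/def2-SVP in the gas phase.

Now return to C1-O3 and N9-C5 at that point: at 55% of the stretch of the path in which the bonds change the electronic energy at B3LYP-D3(BJ)/def2-SVP in the gas phase is 55.7 kcal/mol above the minimum at the reactant end of the path, with C1-O3 at 2.45 Å (bond order 0.12), N9-C5 at 1.68 Å (0.59).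

The point at 55% of that stretch is not the path's end: its energy stands 13.6 kcal/mol above the minimum at the product end of the path. The step as a whole carries a 42.1 kcal/mol reaction energy in electronic energy between the minima at the two ends of the path at B3LYP-D3(BJ)/def2-SVP in the gas phase.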